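`COC(=O)C[C:7](CC(=O)OC)=[O+:9][O-:6]`

Question: how high is the barrier of this step, and how does the quoted number depend on the kind of energy chosen? C7 bears two arms, each a methylene group carrying a methyl ester. C7 is also double-bonded to O9, which is drawn with a positive charge, and O9 bears the terminal O6, which is drawn with a negative charge. The step as drawn is `COC(=O)C[C:7](CC(=O)OC)=[O+:9][O-:6]>>COC(=O)C[C:7]1(CC(=O)OC)[O:9][O:6]1`. As drawn, from left to right, this step is a closure of a carbonyl oxide to a dioxirane. The new bond C7-O6 forms, and C7-O9 drops to a single bond. The product `COC(=O)CC1(CC(=O)OC)OO1` holds a three-membered ring of one carbon and two oxygens.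

The forecaster reasoned that the barrier would arise as C7 twists and pyramidalizes on the approach of O6. The forecaster judged that the two carbon arms would make the open form a little more stable and the closure somewhat harder than in the unsubstituted case. The forecaster concluded that the ester groups would pull only mildly through their methylene links and would ease the closure slightly. The forecaster reasoned that the ring would lie clearly below the open form because charge separation would vanish and a full bond would be gained. The forecaster argued that the two carbon arms would stabilize the open form more than the ring, so that the drop would be somewhat smaller than for the parent system.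

For the numbers that come next, unless something else is named, an energy here is an electronic energy at ωB97M-V/def2-TZVP on geometries from B3LYP-D3(BJ)/def2-SVP in the gas phase, and a barrier is counted from the reactant at its lowest located minimum. The calculation places the saddle point at a 22.8 kcal/mol barrier in electronic energy above the reactant at its lowest located minimum at ωB97M-V/def2-TZVP//B3LYP-D3(BJ)/def2-SVP in the gas phase. As to the height of this climb, the blind forecast of 17.0 kcal/mol for the barrier in electronic energy above the reactant at its lowest located minimum at ωB97M-V/def2-TZVP//B3LYP-D3(BJ)/def2-SVP in the gas phase came out 5.8 kcal/mol too low.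

Taking zero-point energy into the count, the step shows a 21.9 kcal/mol barrier in electronic energy with zero-point energy above the reactant at its lowest located minimum at ωB97M-V/def2-TZVP//B3LYP-D3(BJ)/def2-SVP in the gas phase. Going from electronic energy to electronic energy with zero-point energy at B3LYP-D3(BJ)/def2-SVP in the gas phase moves the barrier, counted from the reactant at its lowest located minimum, by 0.9 kcal/mol, which counts as about the same.

The enthalpy of activation is the heat taken up at constant pressure in going from the reactant to the saddle point. The computed climb in this kind of energy is a 21.7 kcal/mol barrier in enthalpy above the reactant at its lowest located minimum at ωB97M-V/def2-TZVP//B3LYP-D3(BJ)/def2-SVP in the gas phase. Going from electronic energy to enthalpy at B3LYP-D3(BJ)/def2-SVP in the gas phase lowers the barrier, counted from the reactant at its lowest located minimum, by 1.1 kcal/mol.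

Free energy comes next, with a 22.1 kcal/mol barrier in free energy (harmonic, 1 atm) above the reactant at its lowest located minimum at ωB97M-V/def2-TZVP//B3LYP-D3(BJ)/def2-SVP in the gas phase. Going from electronic energy to free energy (harmonic, 1 atm) at B3LYP-D3(BJ)/def2-SVP in the gas phase moves the barrier, counted from the reactant at its lowest located minimum, by 0.7 kcal/mol, which counts as about the same. Treating the low modes after Grimme leaves a 22.1 kcal/mol barrier in free energy (low modes after Grimme, 1 atm) above the reactant at its lowest located minimum at ωB97M-V/def2-TZVP//B3LYP-D3(BJ)/def2-SVP in the gas phase. A change of standard state brings a 22.1 kcal/mol barrier in free energy (harmonic, 1 M) above the reactant at its lowest located minimum at ωB97M-V/def2-TZVP//B3LYP-D3(BJ)/def2-SVP in the gas phase. With the Grimme treatment, that standard state brings a 22.1 kcal/mol barrier in free energy (low modes after Grimme, 1 M) above the reactant at its lowest located minimum at ωB97M-V/def2-TZVP//B3LYP-D3(BJ)/def2-SVP in the gas phase.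

The path ends at a reaction energy of -23.5 kcal/mol in electronic energy between the minima at the two ends of the path at ωB97M-V/def2-TZVP//B3LYP-D3(BJ)/def2-SVP in the gas phase. Beside it stands a reaction energy of -19.1 kcal/mol in electronic energy between the minima at the two ends of the path at B3LYP-D3(BJ)/def2-SVP in the gas phase. Last comes a reaction energy of -23.5 kcal/mol in electronic energy between the separate, relaxed molecules of the two sides at ωB97M-V/def2-TZVP//B3LYP-D3(BJ)/def2-SVP in the gas phase. The blind forecast of -21.0 kcal/mol for the reaction energy in electronic energy between the separate, relaxed molecules of the two sides at ωB97M-V/def2-TZVP//B3LYP-D3(BJ)/def2-SVP in the gas phase came out 2.5 kcal/mol too high.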